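Here is today's step, so keep your eye on the drawing while we talk: `C[C:8]1(C)[CH:9]=[CH:6][CH:4]=[C:2](c2cccc(C#N)c2)[S:5]1>>C[C:8](C)=[CH:9]/[CH:6]=[CH:4]\[C:2](c1cccc(C#N)c1)=[S:5]`. What caught the forecaster's attention on seeing these two structures? The forecaster reasoned that the two methyl groups on C8 would help that carbon carry partial positive and partial radical character as its bond to sulfur stretched.

Now read the drawing with me, because you can do this part without any computer. Walk round the closed structure from S5 through C2, C4, C6 and C9 to C8. The ring of the reactant has six members. C8 carries the two methyl groups, and C2 carries a phenyl ring with a cyano group in the meta position. The step drawn here, read from left to right, is a six-electron ring opening of a 2H-thiopyran, in which the bond from sulfur to the saturated ring carbon breaks, to an open-chain thiocarbonyl compound with a cis middle double bond. As drawn, S5-C8 breaks. S5-C2, C8-C9 and C6-C4 each rise to a double bond, while C9-C6 and C4-C2 each drop to a single bond.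

How high should the climb be? The forecaster argued that a large, soft sulfur atom would have a long and fairly weak bond to carbon. It reasoned that this bond would break more easily than a carbon-carbon bond in the all-carbon analogue. The new thiocarbonyl group at C2 was expected to gain from conjugation with the cyanophenyl ring. Against that, the forecaster reasoned that the open thiocarbonyl compound would be less stable than the closed ring. It concluded that the barrier would lie below that of the all-carbon opening.

And the breaking bond, how far should it stretch? The forecaster reasoned that a bond breaking in such an opening would lengthen before the electrons were redistributed. It thought that a soft bond to sulfur would stretch somewhat further than that.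

Where on the path should the saddle point sit? The forecaster assumed that the ring and the open chain would be close in energy and that the bond changes would be synchronous, and it expected a central transition state.

Now you can turn to the calculation. The setting, unless another is named: electronic energy, ωB97M-V/def2-TZVP//B3LYP-D3(BJ)/def2-SVP, the gas phase, with a barrier measured from the minimum at the reactant end of the path. Compare the two ends of the path and you get a reaction energy of 22.3 kcal/mol at ωB97M-V/def2-TZVP//B3LYP-D3(BJ)/def2-SVP in the gas phase, in electronic energy, between the minima at the two ends of the path. At this level, the open chain lies further above the ring than the forecaster assumed in taking the two to be close in energy. What about the saddle point itself? You find a single imaginary frequency of 268i cm-1 on it, and the path has a single stage. How high does it lie? One set of structures, the saddle point and the minima on both sides as optimised at B3LYP-D3(BJ)/def2-SVP, gives a barrier in electronic energy above the minimum at the reactant end of the path in the gas phase of 23.5 kcal/mol at B3LYP-D3(BJ)/def2-SVP, 22.6 kcal/mol at B3LYP/6-31G(d), 28.9 kcal/mol at M06-2X/6-311+G(d,p), 28.6 kcal/mol at ωB97X-D/6-311+G(d,p) and 31.3 kcal/mol at ωB97M-V/def2-TZVP. On the height of the climb, the blind forecast of 24.0 kcal/mol for the barrier in electronic energy above the minimum at the reactant end of the path at ωB97M-V/def2-TZVP//B3LYP-D3(BJ)/def2-SVP in the gas phase was 7.3 kcal/mol too low.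

Next, take the breaking bond and compare its two ends of the story. The optimised structures have an S5-C8 distance of 1.86 Å at the reactant end of the path and an S5-C8 distance of 2.64 Å at the transition state. The forecast of 2.40 Å for S5-C8 was 0.24 Å too short.

What do the bonds look like at the saddle point? Charges are IAO charges and bond orders are Wiberg bond orders in the IAO basis, at B3LYP-D3(BJ)/def2-SVP. Begin with the bond that breaks: the calculation has S5-C8 with a bond order of 0.28 at the transition state, and S5-C8 has covered 73% of the way to its product bond order. Then you read S5-C2 with a bond order of 1.47, C8-C9 with a bond order of 1.44 and C6-C4 with a bond order of 1.44. Beside them stand C9-C6 with a bond order of 1.38 and C4-C2 with a bond order of 1.34.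

So where on the path are we? The blind forecast that the transition state would be central does not hold: the saddle point is late.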